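B: Given `N#Cc1cccc([C@H:9]2[CH2:4][CH:2]=[N:8]2)c1>>N#Cc1cccc(/[CH:9]=[N:8]\[CH:2]=[CH2:4])c1`, which bond gives way, and what does it cost?

A: Start with the left side. It holds a four-membered ring with one carbon-nitrogen double bond. Going round the ring, we meet C9, C4, C2 and N8. C9 bears one hydrogen and a benzene ring whose cyano group stands meta to that link. C4 is a methylene, and C2 carries one hydrogen.

B: And on the right?

A: The ring is gone, and an open chain runs from the benzene ring through C9, N8 and C2 to C4. C4-C9 breaks, so that is the bond that gives way.

As drawn, from left to right, this step is a four-electron ring opening of a 1-azetine.

B: What has to happen to the other ring bonds?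

A: N8-C9 rises to a double bond. C4-C2 rises to a double bond as well, and C2-N8 drops to a single bond.

B: So four bonds change. How long is the breaking one at the saddle point, and where do the other three stand there?

A: By bond order is meant the Wiberg bond order in the IAO basis, by charge the IAO charge, at B3LYP-D3(BJ)/def2-SVP. The path starts with a C4-C9 distance of 1.57 Å at the reactant end of the path and reaches a C4-C9 distance of 2.16 Å at the transition state. The saddle point carries a C4-C9 bond order of 0.53. Its other three bonds appear as a C4-C2 bond order of 1.32, an N8-C9 bond order of 1.31 and a C2-N8 bond order of 1.61.

B: How far along the path does that place it?

A: C4-C9 has made 47% of its change in bond order. Overall, the transition state is central, and the path runs in one stage.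

B: Does either end of the breaking bond take up charge on the way?

A: The calculation has C4 with a charge of -0.29 e at the reactant end of the path and C4 with a charge of -0.34 e at the transition state. At the benzylic end it has C9 with a charge of 0.01 e at the reactant end of the path and C9 with a charge of 0.05 e at the transition state.

B: Now the cost. How high is the climb?

A: The level is B3LYP-D3(BJ)/def2-TZVP//B3LYP-D3(BJ)/def2-SVP in the gas phase and the energies are given in electronic energy, unless something else is named; a barrier is counted from the reactant at its lowest located minimum. The step has a 33.4 kcal/mol barrier in electronic energy above the reactant at its lowest located minimum at B3LYP-D3(BJ)/def2-TZVP//B3LYP-D3(BJ)/def2-SVP in the gas phase.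

B: What happens to that height inside a polar continuum?

A: Going from the gas phase to the SMD (solvation model based on density) continuum model of acetonitrile at B3LYP-D3(BJ)/def2-SVP, in electronic energy, moves the barrier, counted from the reactant at its lowest located minimum, by 0.9 kcal/mol, which counts as about the same.

B: And where does the step end?

A: The open chain lies at a reaction energy of -9.5 kcal/mol in electronic energy between the separate, relaxed molecules of the two sides at B3LYP-D3(BJ)/def2-TZVP//B3LYP-D3(BJ)/def2-SVP in the gas phase. With the geometries unchanged, a better level, ωB97M-V/def2-TZVP, gives this step a barrier of 39.4 kcal/mol and a reaction energy of -2.0 kcal/mol.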